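The bonds that have to be made in `C[N-:8][N+:4]#[C:6]C(F)(F)F.C1CC[C:3](=[O:2])C1>>C[N:8]1[N:4]=[C:6](C(F)(F)F)[O:2][C:3]12CCCC2` are C6-O2 and N8-C3; as drawn, none is broken outright, and the multiple bonds C6-N4 and O2-C3 are the ones that give way. As drawn, from left to right, this step is a 1,3-dipolar cycloaddition of a nitrile imine to a carbonyl group.

The nitrile imine `C[N-:8][N+:4]#[C:6]C(F)(F)F` is an open chain whose reacting atoms are N8, N4 and C6. N8 carries a methyl group and the formal negative charge. N4 carries the formal positive charge and no substituent: it is bonded to N8 and, by a triple bond, to C6. C6 carries the trifluoromethyl group, and that group and N4 are its only neighbours in the drawn structure. The carbonyl partner `[O:2]=[C:3]1CCCC1` is cyclopentanone. C3 belongs to a five-membered carbocycle and has a methylene group on either side within it, while O2 is bonded to C3 alone.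

The pairing of the ends can be read from the labels. The carbon end of the chain, C6, goes to the oxygen O2, and the nitrogen end, N8, goes to the carbonyl carbon C3. In the product `C[N:8]1[N:4]=[C:6](C(F)(F)F)[O:2][C:3]12CCCC2` the new bonds close a ring of five members, running N8, N4, C6, O2, C3. C3 is shared between that ring and the carbocycle, so it is a spiro centre bearing O2, N8 and the two methylene groups. C6-N4 drops to a double bond. O2-C3 drops to a single bond. N8-N4 is drawn as a single bond on both sides of the arrow, so the drawing alone records no change there. The formal charges drawn on N8 and N4 are absent from the product, which is neutral at every atom as drawn. The trifluoromethyl group stays on C6, and the methyl group stays on N8.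

At the saddle point the reacting atoms N8, N4, C6, O2 and C3 form a ring of five atoms, and C6-O2 and N8-C3 both belong to this one step. The calculation follows the path from that point down to both ends. How far have C6-O2 and N8-C3 come at the saddle point, and where does that place this step among its like?

A bond's progress is the share made of its change in Wiberg bond order from end to end of the path; the energies, electronic, in the gas phase, at B3LYP-D3(BJ)/def2-SVP, count from the complex of the two partners. The step has a barrier of 12.3 kcal/mol and a reaction energy of -42.4 kcal/mol. The saddle point has C6-O2 at 1.90 Å (bond order 0.36) and N8-C3 at 2.40 Å (bond order 0.18).

26%: so far, on the mean, the two forming bonds have come at the saddle point; over 54 steps of the class, computed alike, the median is 26%, and the middle eight tenths run from 25% to 29%: this step lies at that median. Halved at the median of their reaction energies, -42.9 kcal/mol, these steps show a median of 26% at the saddle points of the more downhill half and of 27% in the other half: within a point of each other: in this class the two halves do not part; this step is of the less downhill half. Its class beside two others computed alike, in the order of their median reaction energies; each gives that median and the median of how far the bonds have come at the saddle points: this step's class, 54 steps: -42.9 kcal/mol, 26%; a gas-phase addition of the O-H bond of a single water or alcohol molecule across a carbonyl oxide, 45 steps: -31.3 kcal/mol, 27%; a loss of carbon monoxide from a furan-2,3-dione to an alpha-oxoketene, 307 steps: +19.0 kcal/mol, 68%. Within 3 points of the median of this step's class: there lie eight of ten or more of its steps, and so much a next step of the class has to allow for.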